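`Cl[C:9]#[N+:4][O-:7].O=C1CC[CH:5]=[C:2]1Br>>O=C1CC[C@H:5]2[C:9](Cl)=[N:4][O:7][C@@:2]12Br`

`Cl[C:9]#[N+:4][O-:7].C[C:2]1=[CH:5]CCC1=O>>C[C@:2]12C(=O)CC[C@H:5]1[C:9](Cl)=[N:4][O:7]2`

Taken from left to right as drawn, each of the two reactions is a 1,3-dipolar cycloaddition of a nitrile oxide to an alkene.

One group separates the two reactions: the bromo member carries a bromine atom on C2, where the methyl member carries a methyl group. On the left-hand side of each reaction stand two separate molecules. One is common to both members: the nitrile oxide with chlorine on C9, built on the chain of C9, N4 and O7, with a triple bond between C9 and N4, a positive formal charge on N4 and a negative one on O7. The other is a ketone with a five-membered ring whose ring holds the double bond C5-C2, and C2 is bonded to the carbonyl carbon. The right-hand side of each reaction is one molecule. It has two bonds absent on the left-hand side: C9-C5 and O7-C2. C5-C2 drops to a single bond, and C9-N4 is drawn as a double bond in place of the triple bond. The formal charges on N4 and O7 are gone. The new bonds close a new ring of five atoms, C2, C5, C9, N4 and O7, which shares C5-C2 with the ketone ring. The changed group stands directly on C2 on both sides: on the left-hand side on a carbon of the double bond, on the right-hand side on the carbon that holds the new O7-C2 bond.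

Lower means more negative or less positive, and a lower member is named only where the two differ by more than 1.0 kcal/mol; for both members the reaction energy is taken between the separate, relaxed molecules of the two sides, right-hand side less left-hand side; the structures of reactants and products were optimised once, at B3LYP-D3(BJ)/def2-SVP, and both levels use them; only the level changes; the reaction energies stay electronic and in the gas phase.

The bromo member's reaction energy at M06-2X/def2-TZVP amounts to -48.9 kcal/mol, the methyl member's to -50.3 kcal/mol; the methyl member's reaction energy is the lower of the two, by 1.4 kcal/mol.

For the reaction energy at ωB97M-V/def2-TZVP the calculation returns -54.2 kcal/mol for the bromo member and -55.1 kcal/mol for the methyl member, 0.9 kcal/mol from each other: no lower member is named.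

The difference, the methyl member's reaction energy less the bromo member's, is itself a reaction energy: that of a formal exchange, the methyl member's reaction run forwards and the bromo member's run backwards.

As the level changes, the bromo member's reaction energy shifts by -5.3 kcal/mol, the methyl member's by -4.8 kcal/mol; the difference between the two changes by 0.5 kcal/mol, from -1.4 kcal/mol to -0.9 kcal/mol.

For this class the count runs over 935 pairs, which draw on 1,017 reactions: a reaction energy shifts by 4.2 kcal/mol in the median, a difference by 0.3 kcal/mol (sizes only); eight in ten differences change by 0.6 kcal/mol at most; ranking is possible at M06-2X/def2-TZVP for 644 pairs: at ωB97M-V/def2-TZVP the ranking comes out the same in 606, opposite in none, too close to call in 38; this pair was itself counted for the class.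

On a further pair from this class, take the difference at ωB97M-V/def2-TZVP to be its value at M06-2X/def2-TZVP: within 0.6 kcal/mol of that value eight times out of ten; of the 644 ranked pairs the ranking survives in 606; single reaction energies are shifted at least twice as much, 4.2 kcal/mol against 0.3 kcal/mol in the median; the counts compare one setting with the other and give no verdict on either level.

The rule, applied to this pair, misses by 0.5 kcal/mol, within the 0.6 kcal/mol allowed; the ranking that can be given at M06-2X/def2-TZVP, with the methyl member lower, is too close to call at ωB97M-V/def2-TZVP.

How often such an estimate holds was counted on some computed cases of the class; for further cases it may hold less often.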